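`FC(F)(F)[CH2:4][C:7][Cl:3]`

H4-C7 and H4-C4 are the two bonds you have to keep your eye on in `FC(F)(F)[CH2:4][C:7][Cl:3]>>FC(F)(F)/[CH:4]=[CH:7]/[Cl:3]`. As drawn, from left to right, this step is a 1,2-shift of hydrogen in a singlet carbene. What do you have on the left? A carbene: C7 carries two bonds as drawn, one to the chlorine Cl3 and one to C4, and it has no hydrogen of its own. What sits on C4? You find H4, a second hydrogen and the trifluoromethyl group, and a single bond joins C4 to C7. And on the right? An alkene, with the trifluoromethyl group and Cl3 on opposite sides of the double bond. Now the changes. H4-C7 forms, and you find it as a new bond on the product side. H4-C4 breaks, and H4 passes to C7. C4-C7 rises to a double bond. Each carbon of that double bond bears one hydrogen, C4 beside the trifluoromethyl group and C7 beside Cl3. Only the level of the energy changes: the geometries are those of B3LYP-D3(BJ)/def2-SVP; electronic energies in the gas phase are used throughout; reaction energies are differences between the reactant and the product, each at its lowest located minimum. At B3LYP-D3(BJ)/def2-SVP this step's reaction energy is -60.9 kcal/mol; at ωB97M-V/def2-TZVP it is -57.5 kcal/mol; that is a shift of +3.4 kcal/mol. For this class (117 counted steps), the shift has its median at +3.7 kcal/mol; +2.6 kcal/mol to +5.4 kcal/mol holds eight of ten; among those counted, this step lies inside that span. On a further step of the class, the estimate of the reaction energy at ωB97M-V/def2-TZVP is the value at B3LYP-D3(BJ)/def2-SVP plus 3.7 kcal/mol, usually to within 1.7 kcal/mol (how far the span above reaches from its median); that margin is on the change of level alone. Worked on this step, -60.9 kcal/mol plus 3.7 kcal/mol makes -57.2 kcal/mol, against -57.5 kcal/mol at ωB97M-V/def2-TZVP; 0.3 kcal/mol apart, inside the margin.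

How often such an estimate holds was counted on some computed cases of the class; for further cases it may hold less often.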